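`C[C@H]1[O:5][CH2:1][C:9]1=O`

The ketone carbon C9 bears a carbonyl oxygen and is bonded on one side to C1, a methylene carbon carrying H1 and a second hydrogen, and on the other to an unlabelled carbon with a methyl group and one hydrogen; the ring oxygen O5 bridges C1 and that methyl-bearing carbon: `C[C@H]1[O:5][CH2:1][C:9]1=O>>C[C@@H]([O+:5]=[CH-:1])[CH:9]=O`. This is a ring opening of one molecule. The steps of its class are taken from two public data sets and computed anew: those in which the same pattern of bonds between the same elements forms, breaks and changes in order.

The reactant is a four-membered cyclic ketone: C1, O5, C9 and the methyl-bearing carbon make up the ring. C1 has two neighbours in the ring, O5 and C9, and its remaining two positions hold hydrogens. C9 holds no hydrogen as drawn. The methyl-bearing carbon keeps its methyl group, its hydrogen and its bonds to O5 and C9, and none of its bonds changes. Three labelled bonds at C1 take part in the step. The bond C1-C9 breaks, and the ring opens. The bond C1-H1 breaks as well, and the new bond C9-H1 forms in the same step, with H1 ending up on the carbon that bears the carbonyl oxygen. O5-C1 rises to a double bond. At the saddle point, C1, C9 and H1 form a three-membered ring, and O5 stands outside it.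

The product is an open chain. C9 is now an aldehyde carbon, bearing the former H1 and its carbonyl oxygen. C1 bears one hydrogen and a formal negative charge, and O5 bears a formal positive charge.

Barriers from the minimum at the reactant end of the path, in electronic energy, in the gas phase, on geometries optimised at B3LYP-D3(BJ)/def2-SVP. This step's barrier reads 63.2 kcal/mol at B3LYP/def2-SVP and 63.0 kcal/mol at B3LYP-D3(BJ)/def2-SVP, a move by -0.2 kcal/mol. The class's own record, 223 steps computed alike: a median move of -0.3 kcal/mol, eight of ten from -0.6 kcal/mol to +0.2 kcal/mol: this step lies inside that span. A small median move, -0.3 kcal/mol: what counts on a next step of this class computed alike is the allowance, 0.5 kcal/mol around the barrier at B3LYP/def2-SVP with the median added: it held in eight of ten or more of these steps. For this step the sum is 62.9 kcal/mol and the barrier at B3LYP-D3(BJ)/def2-SVP 63.0 kcal/mol: 0.1 kcal/mol apart, within the allowance; with nothing added the two barriers lie 0.2 kcal/mol apart; this step is one of the 223 steps counted.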